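Reading `C=C/[CH:3]=[N+:1](/C)[O-:5].NC(=O)[CH:6]=[CH2:2]>>C=C[C@H:3]1[N:1](C)[O:5][C@H:6](C(N)=O)[CH2:2]1`, I count two bonds to make, C3-C2 and O5-C6, and two double bonds to give up: C3-N1 drops to a single bond and C2-C6 drops to a single bond. The partner with the formal charges is a nitrone. C3 carries one hydrogen and a vinyl group and is double-bonded to N1; N1 carries a methyl group and a formal plus charge; O5 is bonded to N1 and bears a formal minus charge. The other partner is acrylamide, whose double bond runs from the methylene end, C2, to C6, and C6 carries the amide group. So the three atoms C3, N1 and O5 of the nitrone meet the two alkene carbons C2 and C6. C3 ends up bonded to the methylene carbon C2, and O5 ends up bonded to C6, the carbon with the amide. Walk round the product and you pass N1, O5, C6, C2, C3 and come back to N1: a ring of five atoms, an isoxazolidine. N1-O5 is drawn as a single bond on both sides of the arrow. The formal charges on N1 and O5 are gone in the product, and N1 still carries its methyl group. The vinyl group on C3 and the amide on C6 come through as drawn. C3 and C6 are stereocentres in the product, each with one hydrogen, and C2, a methylene, links them. All of this happens in the same step, with one transition state between the partners and the product. That transition state is endo, with the amide carbonyl group s-cis to the reacting C2-C6 double bond, and at this saddle point the reacting atoms form a ring of five atoms. How high is the barrier for this step?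

Each number in a solvent rests on single points at the gas-phase geometries, in electronic energy at B3LYP-D3(BJ)/def2-SVP, and is set against the gas phase; the barrier is counted from the complex of the two partners; up to 0.5 kcal/mol counts as about the same. For this step the calculation gives a barrier of 16.8 kcal/mol in the gas phase. The conductor-like model raises the barrier by 0.8 kcal/mol in acetonitrile and raises it by 0.4 kcal/mol in toluene: the second counts as about the same as in the gas phase. SMD raises the barrier by 0.5 kcal/mol in acetonitrile and raises it by 0.4 kcal/mol in toluene: both count as about the same as in the gas phase. The conductor-like model and SMD lie within 0.5 kcal/mol of each other in the barrier, for each solvent. By charge is meant the IAO charge. The labelled atoms are C3, N1 and O5 of the nitrone and the alkene carbons C2 and C6 of the acrylamide: at them C3-C2 and O5-C6 form, and C3-N1 and C2-C6 each drop to a single bond. Signs aside, the labelled atoms bear 0.29 e less charge at the transition state than at the reactant end of the path. Take 100 steps computed alike whose labelled atoms bear over 0.10 e less charge, signs aside, at the transition state: acetonitrile in the conductor-like model lowers the barrier in 31 of them, leaves it about the same in 35 and raises it in 34; this step is among the 34 with the higher barrier; in SMD acetonitrile leaves this step's barrier about the same.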